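How far along its path does the saddle point of this step lie, and where does that place the step among others of its class?

The groups at the reacting atoms can be read off the reaction as drawn, `[BH3-:1][NH3+:4].C/[N:6]=[CH:8]/CC1CCC1>>[BH2:1][NH2:4].C[NH:6][CH2:8]CC1CCC1`. On the left stands the amine borane `[BH3-:1][NH3+:4]`. Its B1 carries H1 and two further hydrogens, and its N4 carries H4 and two further hydrogens. Apart from the bond between B1 and N4, each of these atoms bears hydrogen alone. B1 has a formal negative charge and N4 a formal positive one. Beside it stands the imine `C/[N:6]=[CH:8]/CC1CCC1`. Its N6 carries a methyl group and is double-bonded to C8. C8 carries one hydrogen and a methylene group. The methylene group is joined to a cyclobutane ring, a ring of four carbons.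

The step drawn here, read from left to right, is a transfer of two hydrogens from an amine borane to an imine.

The amine borane gives up two hydrogens, one from B1 and one from N4, and the imine takes up both, one on C8 and one on N6. H4 starts on N4 and ends on N6. H1 starts on B1 and ends on C8. Two bonds therefore form, H4-N6 and H1-C8, and two break, H4-N4 and B1-H1. All four of them involve one of these two hydrogens. C8-N6 drops to a single bond.

On the right, `[BH2:1][NH2:4]` is drawn with no formal charges, and B1 and N4 each carry two hydrogens and remain joined to one another. The amine `C[NH:6][CH2:8]CC1CCC1` has N6 bonded to the methyl group, the former H4 and C8. Its C8 is bonded to the former H1, to the hydrogen it already carried and to the methylene group. The methyl group, the methylene group and the cyclobutane ring pass through the step as drawn with their bonds unchanged.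

At B3LYP-D3(BJ)/def2-SVP in the gas phase: electronic energies, counted from the complex of the two partners; a bond's progress is the share made of its change in Wiberg bond order between the path's two ends. 19.1 kcal/mol is the barrier, -16.3 kcal/mol the reaction energy. The saddle point in numbers: H4-N6 1.29 Å (bond order 0.44), H1-C8 1.64 Å (bond order 0.26), H4-N4 1.29 Å (bond order 0.46) and B1-H1 1.33 Å (bond order 0.67). At the saddle point the four forming and breaking bonds have come 36% of their way on the mean; its class, 82 steps computed alike, has a median of 38%, with eight of ten from 35% to 40%: this step lies at the lower edge of that span, within a point of its end. These steps split at their median reaction energy, -20.6 kcal/mol: the more downhill half has its saddle points at a median of 38%, the other half at 38%: within a point of each other: in this class the two halves do not part; this step is of the less downhill half. Its class beside two others computed alike, in the order of their median reaction energies; each gives that median and the median of how far the bonds have come at the saddle points: 395 steps of the kind a 1,3-dipolar cycloaddition of a nitrile sulfide to an alkyne: -75.2 kcal/mol, 18%; this step's own class, 82 steps: -20.6 kcal/mol, 38%; 509 steps of the kind a Cope rearrangement: -2.0 kcal/mol, 49%. Within 3 points of the median of this step's class: there lie eight of ten or more of its steps, and so much a next step of the class has to allow for.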